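Going by `CO[C:5]1=[CH:2][C@H:9]2[O:1][C:7](=O)[C@@H:3]1[C:10](C=O)=[C:4]2C>>CO[c:5]1[cH:2][cH:9][c:4](C)[c:10](C=O)[cH:3]1.O=[C:7]=[O:1]`, the bonds to break are C3-C7 and C9-O1, and no new bond has to be made between atoms that stand apart on the left.

As drawn, from left to right, this step is a retro-Diels-Alder loss of carbon dioxide from the bicyclic adduct of a 2-pyrone and an alkyne.

The left side is one molecule, `CO[C:5]1=[CH:2][C@H:9]2[O:1][C:7](=O)[C@@H:3]1[C:10](C=O)=[C:4]2C`, a bicycle with C3 and C9 as its bridgeheads. Three two-atom bridges join them: C5 and C2, drawn with a double bond between them; C10 and C4, also drawn double; and the lactone link of C7 and O1. C3 and C9 each carry a hydrogen, and so does C2. C7 is a carbonyl carbon, with a second oxygen double-bonded to it. C5 carries the methoxy group, C10 the formyl group and C4 the methyl group.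

The right side is two molecules. The first, `CO[c:5]1[cH:2][cH:9][c:4](C)[c:10](C=O)[cH:3]1`, has a benzene ring made of C3, C5, C2, C9, C4 and C10. The second, `O=[C:7]=[O:1]`, is carbon dioxide, built from C7, O1 and the carbonyl oxygen. O1-C7, single in the lactone, rises to a double bond. C3-C5, C3-C10, C2-C9 and C9-C4, drawn single on the left, gain double-bond character in the benzene ring, where C5-C2 and C10-C4 are now ring bonds too.

The geometries come from B3LYP-D3(BJ)/def2-SVP and stay the same at both levels; the comparison is of electronic energies in the gas phase; by reaction energy is meant the difference between the separate, relaxed molecules of the two sides. From B3LYP-D3(BJ)/def2-SVP to B3LYP-D3(BJ)/def2-TZVP this step's reaction energy goes from -42.1 kcal/mol to -46.9 kcal/mol; that is a shift of -4.8 kcal/mol. For this class (367 counted steps), shifts run from -6.1 kcal/mol to -4.8 kcal/mol in eight cases of ten, with a median of -5.2 kcal/mol; this step, one of those counted, lies at the upper end of that span. With a further step of this class in hand, take 5.2 kcal/mol off its reaction energy at B3LYP-D3(BJ)/def2-SVP to estimate the one at B3LYP-D3(BJ)/def2-TZVP, give or take 0.9 kcal/mol, as far as that span reaches from the median; such a margin covers the move from one level to the other and says nothing of the error left at the second. Worked on this step, -42.1 kcal/mol less 5.2 kcal/mol makes -47.3 kcal/mol, where B3LYP-D3(BJ)/def2-TZVP gives -46.9 kcal/mol, 0.4 kcal/mol away, inside the margin. On the same geometries the more reliable ωB97M-V/def2-TZVP gives this step a reaction energy of -38.4 kcal/mol.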